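Bonds to make and break, labels as in `CC(C)[C:4]#[N+:9][N-:3][C:5](C)=[CH2:1]>>CC(C)[C:4]1=[N:9][N:3]=[C:5](C)[CH2:1]1`. As drawn, from left to right, this step is a 1,5-electrocyclisation of an N-vinyl nitrile imine. C4-C1 is the new bond. Of the drawn connections between atoms, none breaks. The reactant, `[CH2:1]=[C:5](C)[N-:3][N+:9]#[C:4]C(C)C`, is an open chain: C4-N9 is a carbon-nitrogen triple bond with the positive charge on N9, and the negative charge sits on the neighbouring N3. The chain ends in the carbon-carbon double bond C5-C1. C1 is a terminal methylene carbon, C4 carries an isopropyl group, and C5 carries a methyl group. The product, `C[C:5]1=[N:3][N:9]=[C:4](C(C)C)[CH2:1]1`, is a neutral five-membered ring with C1 as its methylene member. C4-N9, triple on the left, is double on the right. N3-C5 rises to a double bond. C5-C1 drops to a single bond. Both formal charges are gone from the drawing. The class is one in which one molecule becomes another; for both reaction energies the reactant side's energy is taken off the product side's: a difference between the reactant and the product, each at its lowest located minimum; geometries, harmonic frequencies and energies are all computed at B3LYP-D3(BJ)/def2-SVP in the gas phase; 298.15 K, every species an ideal gas at 1 atm. This step's reaction energy is -39.6 kcal/mol in electronic energy and -36.7 kcal/mol in free energy: a correction of +2.9 kcal/mol. The correction splits into +0.4 kcal/mol from zero-point energy and thermal enthalpy and +2.5 kcal/mol from the entropy term. Over all 14,077 computed steps in which one molecule becomes another, whatever their class, none larger than 26 non-hydrogen atoms, the middle one of the corrections is 0.0 kcal/mol; four in five stay between -1.7 kcal/mol and +2.8 kcal/mol; for a step whose class is not counted, that gives: the electronic reaction energy as it stands, margin 2.8 kcal/mol. In this one class 133 steps are counted: median correction +3.5 kcal/mol, four fifths of them between +2.4 kcal/mol and +4.0 kcal/mol; the step told here stands inside that range. On a further step of the class the estimate of the reaction energy in free energy is its electronic reaction energy plus 3.5 kcal/mol, give or take 1.1 kcal/mol (how far that range reaches from its median); the margins told here describe the correction's spread, not the reaction energy's accuracy. On this step the coarser rule adds nothing: -39.6 kcal/mol against -36.7 kcal/mol computed, 2.9 kcal/mol apart, outside the coarser rule's margin of 2.8 kcal/mol. The class's rule, worked likewise: -39.6 kcal/mol plus 3.5 kcal/mol gives -36.1 kcal/mol, 0.6 kcal/mol from the computed -36.7 kcal/mol, inside the class's margin of 1.1 kcal/mol; here the class's rule comes nearer. With the geometries unchanged, a better level, ωB97M-V/def2-TZVP, gives this step an electronic reaction energy of -50.1 kcal/mol.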